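The bonds to be made and broken stand in the labelled reaction `COC[N:3]=[C:1]=[N:9]C.C[C:2](=[O:7])[OH:10]>>COC/[N:3]=[C:1](/[NH:9]C)[O:7][C:2](C)=[O:10]`: N9-H10 and C1-O7 are new on the product side, and O10-H10 is gone. As drawn, from left to right, this step is an addition of a carboxylic acid to a carbodiimide over a ring of six, giving the O-acylisourea. The left side holds two molecules. One is a carbodiimide, a chain of N3, C1 and N9 in which C1 carries a double bond to each nitrogen. N9 bears a methyl group, and N3 bears a methoxymethyl group, a methylene carbon joined to the oxygen of a methoxy unit. The other is acetic acid: C2 bears a methyl group, a double bond to O7 and a single bond to O10, and O10 holds H10. H10 passes from O10 to N9, which then carries the former H10, its methyl group and C1. N9-C1 drops to a single bond. O7, the carbonyl oxygen of the acid, is the atom that forms the new bond to C1. O7-C2 drops to a single bond, and C2-O10 rises to a double bond. The product is one molecule. Its C1 has three neighbours, N3 by a double bond, N9 and O7 by single bonds, and O7 links C1 to C2, the carbon of an acetyl unit whose carbonyl oxygen is O10. The two levels differ in how the energy is computed, not in the structures: the geometries are those of B3LYP-D3(BJ)/def2-SVP; each reaction energy is taken between the separate, relaxed molecules of the two sides; the comparison is of electronic energies in the gas phase. At B3LYP/def2-SVP this step's reaction energy is -16.0 kcal/mol; at B3LYP-D3(BJ)/def2-SVP it is -22.6 kcal/mol; that is a shift of -6.6 kcal/mol. Within the class, over 49 counted steps, the shift has its median at -5.4 kcal/mol; -6.6 kcal/mol to -4.8 kcal/mol holds eight of ten; this step is among those counted and lies at the lower end of that span. As to a further step of the class, take 5.4 kcal/mol off its reaction energy at B3LYP/def2-SVP to estimate the one at B3LYP-D3(BJ)/def2-SVP, usually to within 1.2 kcal/mol, as far as that span reaches from the median; the margin is on the shift between the two levels alone, not on how accurate either level is. This step by the rule: -16.0 kcal/mol less 5.4 kcal/mol comes to -21.4 kcal/mol; at B3LYP-D3(BJ)/def2-SVP the calculation gives -22.6 kcal/mol; the difference, 1.2 kcal/mol, is inside the margin.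

How often such an estimate holds was counted on some computed cases of the class; for further cases it may hold less often.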